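`CC(=O)[N:6]1[CH2:8][CH:4]=[C:2]1C#N`

Notes for later, so I can rebuild this step from the structures alone. Start at the reactant end, with every bond as drawn. The molecule has a four-membered ring; going round it: N6, C2, C4, C8, back to N6. N6 carries the acetyl group and sits in the ring between C2 and C8. C2 carries the cyano group and has a double bond to C4. C4 bears one hydrogen, and C8 is the methylene carbon that closes the ring back to N6. The whole change as drawn:

`CC(=O)[N:6]1[CH2:8][CH:4]=[C:2]1C#N>>CC(=O)/[N:6]=[C:2](\C#N)[CH:4]=[CH2:8]`

As drawn, from left to right, this step is a ring opening of N-acyl-2-azetines to N-acyl-1-azadienes.

Now read the two sides against each other. The left side holds one ring and the right side holds none. N6-C8 breaks. N6-C2 rises to a double bond. C4-C8 rises to a double bond. C2-C4 drops to a single bond. Read from the acetyl end, the right side is an open chain: the acetyl group on N6, then C2 with its cyano group, then C4, then C8 as a terminal methylene. Count the hydrogens as well: C8 has two on both sides of the arrow and C4 has one on both sides, with none moving. The acetyl and cyano groups stay on their atoms.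

Numbers come next, and they need their setting. The setting, unless another is named: electronic energy, B3LYP-D3(BJ)/def2-SVP, the gas phase, with a barrier measured from the minimum at the reactant end of the path. The bond orders are of Wiberg's kind, in the IAO basis.

Now the path itself. The path has a single stage. The bond to watch is N6-C8, the one that breaks. At 1% of the stretch of the path in which the bonds change, the electronic energy at B3LYP-D3(BJ)/def2-SVP in the gas phase is 12.5 kcal/mol above the minimum at the reactant end of the path, with N6-C8 at 1.61 Å (bond order 0.91).

Stay on N6-C8, the link from the nitrogen to the methylene carbon. At 55% of that stretch the energy is 36.6 kcal/mol, with N6-C8 at 2.06 Å (bond order 0.55). The point at 55% of that stretch is not the path's end: its energy stands 42.5 kcal/mol above the minimum at the product end of the path. The step has a reaction energy of -5.9 kcal/mol in electronic energy between the minima at the two ends of the path at B3LYP-D3(BJ)/def2-SVP in the gas phase.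

How high is the barrier of this step? The calculation finds a barrier that comes to 36.6 kcal/mol in electronic energy above the minimum at the reactant end of the path at B3LYP-D3(BJ)/def2-SVP in the gas phase. Right beside it stands a barrier that comes to 37.7 kcal/mol in electronic energy above the minimum at the reactant end of the path at ωB97M-V/def2-TZVP//B3LYP-D3(BJ)/def2-SVP in the gas phase.

Where does the transition state lie? 55% of the stretch of the path in which the bonds change lies before the transition state. Judged by how far the bond change has come at the transition state, 47% (under 40% early, over 60% late), the transition state is central; the per cent of the stretch says where it lies on the way, which is another measure.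

Where along the stretch does N6-C8 pass the middle of its change? N6-C8 reaches half of its change at 57% of the stretch of the path in which the bonds change.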